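`CC(C)/[CH:7]=[S+:5]/[O-:8].FC(F)(F)[C:4]#[CH:3]>>CC(C)[C@H:7]1[S:5][O:8][CH:3]=[C:4]1C(F)(F)F`

`Cc1ccc(/[CH:7]=[S+:5]/[O-:8])cc1.FC(F)(F)[C:4]#[CH:3]>>Cc1ccc([C@H:7]2[S:5][O:8][CH:3]=[C:4]2C(F)(F)F)cc1`

The two reactions drawn here belong to one class: read from left to right, each is a 1,3-dipolar cycloaddition of a sulfine (a thiocarbonyl oxide) to an alkyne.

One change separates the two drawings: the group on C7 of the sulfine. The isopropyl member has an isopropyl group there, attached through its central carbon. The 4-methylphenyl member has a benzene ring there, attached through one ring carbon, with a methyl group on the para carbon of that ring. The alkyne partner is identical in both.

Now the sulfine. C7 carries one hydrogen and the varied group and is double-bonded to S5, and S5 carries O8. As drawn, S5 has a formal positive charge and O8 a formal negative one. The alkyne is terminal: C3 bears a hydrogen, C4 bears the trifluoromethyl group, and a triple bond joins the two.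

The bond changes are the same for both members. Two bonds form: C7-C4 and O8-C3. C7-S5 drops to a single bond. C4-C3, triple on the left of the arrow, is double on the right. No bond is drawn as breaking.

The varied group is bonded directly to C7, an atom that gains a bond.

Each product is a five-membered ring with no formal charges, running C7, S5, O8, C3, C4 and back to C7: one sulfur, one oxygen, three carbons. C3 keeps its hydrogen and C4 its trifluoromethyl group. C7 holds a hydrogen and the varied group and is now a stereocentre, drawn in one configuration.

The barriers are told in electronic energy, all of them at B3LYP-D3(BJ)/def2-SVP; one set of geometries, from the gas phase, serves both media; for either member a barrier is the height above the separated molecules; which barrier is the lower is said only for gaps over 1.0 kcal/mol.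

The barriers in the gas phase are 5.0 kcal/mol for the isopropyl member and 4.3 kcal/mol for the 4-methylphenyl member, a gap of 0.7 kcal/mol: too close to call.

In a conductor-like polarizable continuum model of acetonitrile the barrier is 8.6 kcal/mol for the isopropyl member and 7.4 kcal/mol for the 4-methylphenyl member, a gap of 1.2 kcal/mol with the 4-methylphenyl member as the lower.

Set against the gas phase, the conductor-like model of acetonitrile moves the isopropyl member's barrier by +3.6 kcal/mol and the 4-methylphenyl member's by +3.1 kcal/mol; with its sign, as the 4-methylphenyl member's barrier less the isopropyl member's, the gap reads -0.7 kcal/mol and then -1.2 kcal/mol: a move of 0.5 kcal/mol.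

Taking the counted pairs of the class together, 562 pairs of 457 reactions, a barrier's move has a median size of 3.0 kcal/mol, a gap's move one of 0.4 kcal/mol, and eight of ten gaps move by no more than 1.0 kcal/mol; 276 of the pairs have a gap that is called in the gas phase: in the conductor-like model of acetonitrile the order is kept in 221 of these, turned round in 1 and too close to call in 54; this pair is one of those counted.

For a further pair of this class, carry the gap over from the gas phase to the conductor-like model of acetonitrile unchanged and allow 1.0 kcal/mol, which covers eight cases of ten; the barriers themselves move at least twice as far: 3.0 kcal/mol in the median against 0.4 kcal/mol; how true the continuum model is lies outside these numbers.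

Here the gap moves by 0.5 kcal/mol and so lies within the 1.0 kcal/mol that eight of ten keep; the order of the two is too close to call in the gas phase and called in the conductor-like model of acetonitrile, with the 4-methylphenyl member the lower.

How often such an estimate holds was counted on some computed cases of the class; for further cases it may hold less often.

Oxidised sulfur needs a larger basis than def2-SVP. The gas-phase barriers are better taken from ωB97M-V/def2-TZVP, which on the same geometries gives 16.2 kcal/mol for the isopropyl member and 14.3 kcal/mol for the 4-methylphenyl member. By those values the 4-methylphenyl member has the lower barrier.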